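Exam question: follow the step `CO[C:5][O:6]C.CS(=O)(=O)[C:2](C)=[CH2:9]>>CO[C@:5]1([O:6]C)[CH2:9][C@@:2]1(C)S(C)(=O)=O` along its path, name the bonds that change and state where its barrier lies.

Two bonds have to be made, C5-C9 and C5-C2, and the drawing shows no bond that breaks outright. C9-C2 drops to a single bond. Both new bonds start at C5, the carbene carbon of `CO[C:5][O:6]C`. As drawn, C5 has two neighbours, both oxygen atoms, and one of them is O6; each oxygen carries a methyl group. The alkene `[CH2:9]=[C:2](C)S(C)(=O)=O` supplies the other two ring atoms. C9 is its methylene end and keeps its two hydrogens. C2 is the substituted end and carries a methyl group and the methylsulfonyl group, attached through sulfur. In the product `COC1(OC)C[C@@]1(C)S(C)(=O)=O` the atoms of both reactants are all present, and a three-membered ring has appeared. C5 now has four neighbours: two oxygen atoms, C9 and C2. C2 also has four: sulfur, the methyl carbon, C9 and C5.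

The step drawn here, read from left to right, is an addition of a singlet carbene to an alkene (cyclopropanation).

Now the path, from the reactant end. What follows is electronic energy at B3LYP-D3(BJ)/def2-SVP in the gas phase, with each barrier counted from the complex of the two partners, wherever nothing else is named. By bond order is meant the Wiberg bond order in the IAO basis, by charge the IAO charge. The atoms to look at are C5, C9 and C2, and with them the distances from C5 to the two alkene carbons. 25% of the way along the stretch of the path in which the bonds change, the electronic energy at B3LYP-D3(BJ)/def2-SVP in the gas phase lies 6.3 kcal/mol above the complex of the two partners; C5-C9 measures 2.08 Å (bond order 0.38), C5-C2 measures 2.73 Å (0.21).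

Where does the transition state lie on this stretch? The transition state lies at 29% of the stretch of the path in which the bonds change. For the atoms C5, C9 and C2 the climb to it comes out as a 6.6 kcal/mol barrier above the complex of the two partners, in electronic energy at B3LYP-D3(BJ)/def2-SVP in the gas phase. The same geometry of these atoms carries a 12.8 kcal/mol barrier above the complex of the two partners, in electronic energy at ωB97M-V/def2-TZVP//B3LYP-D3(BJ)/def2-SVP in the gas phase.

How do C5-C9 and C5-C2 stand against each other at that saddle point? At the transition state, C5-C9 is further along than C5-C2. The two forming bonds have made 36% of their change in bond order at the transition state, on average: by that measure (under 40% early, over 60% late) it is early; where it lies on the way, in per cent of the stretch, is another measure.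

C5 is the shared atom of the two new bonds. Do they change together or one after the other? Along the path C5-C9 changes before C5-C2. C5-C9 reaches half of its change at 30% of the stretch of the path in which the bonds change, and C5-C2 reaches half of its change at 78% of that stretch. The path runs in two stages through a single transition state, with no minimum between them.

Now read C5-C9 and C5-C2 once more. 74% of the way along the stretch of the path in which the bonds change, the electronic energy at B3LYP-D3(BJ)/def2-SVP in the gas phase lies 7.0 kcal/mol below the complex of the two partners; C5-C9 measures 1.48 Å (bond order 1.01), C5-C2 measures 2.14 Å (0.42). The point at 74% of that stretch is not the path's end: its energy stands 23.2 kcal/mol above the minimum at the product end of the path. For the whole step the calculation gives a reaction energy of -30.2 kcal/mol between the minima at the two ends of the path, in electronic energy at B3LYP-D3(BJ)/def2-SVP in the gas phase.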